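`CCOc1cccc[c:8]1[O:7][C:5](C)=[S:1]`

Notes on this step. The bonds to make and break are C8-S1 and C8-O7, both at the same ring carbon, and the whole change is drawn in `CCOc1cccc[c:8]1[O:7][C:5](C)=[S:1]>>CCOc1cccc[c:8]1[S:1][C:5](C)=[O:7]`. Reading left to right, C8-S1 forms and C8-O7 breaks. The step drawn here, read from left to right, is a 1,3 shift of an aryl group from oxygen to sulfur in O-aryl thiono compounds.

What else has to change? Compare the two sides around C5. On the left C5 is joined to O7 by a single bond and to S1 by a double bond, and on the right the two are swapped. O7-C5 rises to a double bond. C5-S1 drops to a single bond. C5 keeps its methyl group and stays bonded to both O7 and S1 on both sides, so the ring carbon C8 is what travels from one end of that unit to the other. The ring carbon next to C8 carries an ethoxy group, drawn alike on both sides of the arrow.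

Open questions for the saddle point: how long are C8-S1 and C8-O7 there? Has one of them come further than the other? Where between reactant and product does the structure stand? What happens to the charges on O7 and S1 on the way there? How high is the barrier, and where does the step end?

Lengths come in here. For yardsticks, take C8-O7 at 1.39 Å at the reactant end of the path and C8-S1 at 1.78 Å at the product end of the path. The optimised saddle point then has 2.29 Å for C8-S1 and 1.87 Å for C8-O7 at the transition state.

Charges are IAO charges and bond orders are Wiberg bond orders in the IAO basis. In those terms the same structure shows a C8-S1 bond order of 0.54 at the transition state and a C8-O7 bond order of 0.43. Which of the two has come further? C8-S1 stands at 52% of its change in bond order, and C8-O7 stands at 55% of its change in bond order. At the transition state, C8-O7 and C8-S1 are about equally far along. Where does that place the structure between reactant and product? The two forming and breaking bonds have made 54% of their change in bond order on average at the transition state, and this is a central transition state. Around C5, the saddle point has an O7-C5 bond order of 1.49 at the transition state and a C5-S1 bond order of 1.38.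

Is there an intermediate anywhere on the way? The path runs in one stage.

What happens to the charge on the atom that bonds to C8? The calculation places a charge of -0.16 e on S1 at the reactant end of the path, then a charge of -0.03 e on S1 at the transition state. On the oxygen side the pair is a charge of -0.27 e on O7 at the reactant end of the path and a charge of -0.35 e on O7 at the transition state.

Now the climb. The level is B3LYP-D3(BJ)/def2-SVP in the gas phase, the energies are given in electronic energy and a barrier is counted from the reactant at its lowest located minimum, unless something else is named. The climb comes out as a 44.1 kcal/mol barrier at B3LYP-D3(BJ)/def2-SVP in the gas phase, in electronic energy, above the reactant at its lowest located minimum. Where does the step end? Next comes a reaction energy of -12.0 kcal/mol at B3LYP-D3(BJ)/def2-SVP in the gas phase, in electronic energy, between the reactant and the product, each at its lowest located minimum.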